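What happens, bond by bond, in `[CH:6]#[N+:4][CH2-:1].C1C[C:2](=[O:9])C1>>C1C[C:2]2(C1)[CH:6]=[N:4][CH2:1][O:9]2`?

Start with the drawing and the groups on the reacting atoms. Partner A is `[CH:6]#[N+:4][CH2-:1]`, which bears C1, N4 and C6, and partner B is `[O:9]=[C:2]1CCC1`, which bears C2 and O9. In partner A, C6 carries one hydrogen and a triple bond to N4, and N4 bears the positive formal charge. C1 is a methylene end with the negative formal charge. In partner B, C2 is the carbonyl carbon, double-bonded to O9 and flanked by two methylene groups. The ring of partner B has four carbons, and no other substituent sits on it.

The step drawn here, read from left to right, is a 1,3-dipolar cycloaddition of a nitrile ylide to a carbonyl group.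

Two bonds form, C6-C2 and C1-O9, while C2-O9 drops to a single bond and N4-C6 drops to a double bond. The product has a new five-membered ring holding nitrogen and oxygen, and it shares one carbon with the old four-membered ring. That leaves several open questions. Does C6-C2 close at the same time as C1-O9? Where between the two ends does the transition state lie? Which partner gives up electrons?

Take the saddle point itself, which has a single imaginary frequency of 390i cm-1. The path runs in one stage. The optimised structure has lengths of 2.06 Å for C6-C2 and 2.44 Å for C1-O9 at the transition state. Next to these stand a C6-C2 distance of 1.51 Å at the product end of the path and a C1-O9 distance of 1.43 Å.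

Charges are IAO charges and bond orders are Wiberg bond orders in the IAO basis, at B3LYP-D3(BJ)/def2-SVP. Which new bond has come further? The bond order of C6-C2 at the transition state, 0.39, is larger than that of C1-O9, 0.17. Measured as progress, C6-C2 has made 40% of its change in bond order at the transition state, and C1-O9 has made 17% of its change in bond order. Along the path C1-O9 lags behind C6-C2. And the position of the saddle point? On average the two forming bonds stand at 28% of their change in bond order at the transition state, and this is an early transition state.

Now the direction of electron flow. The gap from the HOMO of partner A to the LUMO of partner B at B3LYP-D3(BJ)/def2-SVP, 5.0 eV, is smaller than the gap from the HOMO of partner B to the LUMO of partner A at B3LYP-D3(BJ)/def2-SVP, 6.3 eV. At the saddle point, partner A has given up 0.27 e of charge at the transition state, and partner B has taken up 0.27 e of charge at the transition state.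

How high is the climb, and where does the step end? The level is ωB97M-V/def2-TZVP//B3LYP-D3(BJ)/def2-SVP in the gas phase and the energies are given in electronic energy, unless something else is named; a barrier is counted from the complex of the two partners. The calculation gives a barrier of 10.6 kcal/mol in electronic energy above the complex of the two partners at ωB97M-V/def2-TZVP//B3LYP-D3(BJ)/def2-SVP in the gas phase. The step ends with a reaction energy of -52.3 kcal/mol in electronic energy between the minima at the two ends of the path at ωB97M-V/def2-TZVP//B3LYP-D3(BJ)/def2-SVP in the gas phase.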